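Start at the reactant end of the path, where no bond has begun to change and two molecules still have their bonds as drawn. The reaction runs `C[C:5]#[N+:2][N-:1]c1ccccc1.C[C:4]#[C:7]C(F)(F)F>>C[c:5]1[n:2][n:1](-c2ccccc2)[c:4](C)[c:7]1C(F)(F)F`.

The step drawn here, read from left to right, is a 1,3-dipolar cycloaddition of a nitrile imine to an alkyne.

The nitrile imine `C[C:5]#[N+:2][N-:1]c1ccccc1` offers a chain of three reacting atoms: C5, N2 and N1. C5 carries a methyl group and is joined to N2 by a triple bond. N2 carries the formal positive charge and has no substituent of its own; its two neighbours are C5 and N1. N1 carries the formal negative charge and bears a phenyl group. The alkyne `C[C:4]#[C:7]C(F)(F)F` brings two reacting atoms, C4 and C7, joined by a triple bond. C4 carries a methyl group. C7 carries a trifluoromethyl group, a carbon with three fluorine atoms on it. So each alkyne carbon has one substituent, and the two substituents differ.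

Which end meets which end? The drawn product answers that. C5 bonds to C7, the carbon with the trifluoromethyl group, and N1 bonds to C4, the carbon with the methyl group. These two new bonds, C5-C7 and N1-C4, are the bonds that form, and no bond breaks as drawn. The two triple bonds are gone from the drawing: C5-N2 and C7-C4 appear as ring bonds in the product. The two nitrogens stay bonded to each other.

The product `C[c:5]1[n:2][n:1](-c2ccccc2)[c:4](C)[c:7]1C(F)(F)F` has one new five-membered ring with two adjacent nitrogens, and it carries no formal charge. Walking round that ring, N1 comes with its phenyl group, then C4 with its methyl group, then C7 with its trifluoromethyl group, then C5 with its methyl group, then N2 with no substituent, bonded back to N1. Of the five reacting atoms, four carry a group: two methyl groups, one phenyl group and one trifluoromethyl group. The phenyl group on N1 and the methyl group on C4 end up on neighbouring ring atoms, and C7 is bonded to both methyl-bearing ring carbons.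

A bond's progress is the share made of its change in Wiberg bond order from end to end of the path; the energies, electronic, in the gas phase, at B3LYP-D3(BJ)/def2-SVP, count from the complex of the two partners. The barrier comes to 9.8 kcal/mol, the reaction energy to -98.6 kcal/mol. At the saddle point C5-C7 measures 2.32 Å (bond order 0.21) and N1-C4 measures 2.52 Å (bond order 0.16). At the saddle point the two forming bonds have come 15% of their way on the mean; its class, 149 steps computed alike, has a median of 15%, with eight of ten from 13% to 17%: this step lies inside that span. Cut in two at their median reaction energy, -107.9 kcal/mol, these steps part so: the more downhill half has its saddle points at a median of 14%, the other half at 16%: 2 points apart, the more downhill half the less far along, but step by step the tie is weak (a correlation of +0.44 between reaction energy and progress; under +0.50): in this class the two halves do not part clearly; this step is of the less downhill half. Beside two other classes computed alike, from the most downhill on, each with its median reaction energy and the median of how far the bonds have come at its saddle points: this step's class, 149 steps: -107.9 kcal/mol, 15%; a Wolff rearrangement, 90 steps: -23.2 kcal/mol, 40%; an electrocyclic ring opening of a cyclobutene, 210 steps: -9.5 kcal/mol, 45%. Within 2 points of the median of this step's class: there lie eight of ten or more of its steps, and so much a next step of the class has to allow for. At the more reliable ωB97M-V/def2-TZVP the median reaction energy for the Wolff rearrangement would be about -33 kcal/mol in place of -23.2 kcal/mol.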